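`O=[C:1]=[CH:9]Br.COC(C[CH:3]=[O:7])OC`

Start with the drawing. In the left partner, C9 carries the bromine and one hydrogen and is double-bonded to C1, which also has a double bond to an oxygen. In the right partner, C3 carries the carbonyl oxygen O7, one hydrogen and a methylene group, and that methylene leads on to a carbon bearing two methoxy groups. The reaction as drawn: `O=[C:1]=[CH:9]Br.COC(C[CH:3]=[O:7])OC>>COC(C[C@@H:3]1[C@H:9](Br)[C:1](=O)[O:7]1)OC`. The step drawn here, read from left to right, is a [2+2] cycloaddition of a ketene with a carbonyl compound to a beta-lactone. C9-C3 and C1-O7 form, while C9-C1 and C3-O7 each drop to a single bond. The product holds a four-membered ring.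

What to expect from the structures alone? The forecaster reasoned that the two pi systems would have to approach in a crossed fashion. It reasoned that considerable charge separation would develop before ring closure. The forecaster assumed that no Lewis acid would be there to activate the aldehyde. The bromine should lower that cost somewhat relative to the parent ketene. For the overall change, the forecaster reasoned that two pi bonds would be traded for two new single bonds and a ring. Consuming the reactive cumulated ketene should add to the gain, and the four-membered ring should cost something against it. The forecaster concluded that the step would be clearly downhill.

Now the convention for these notes: unless something else is named, an energy here is an electronic energy at ωB97M-V/def2-TZVP on geometries from B3LYP-D3(BJ)/def2-SVP in the gas phase, and a barrier is counted from the separated molecules. The calculation gives a barrier in electronic energy above the separated molecules at ωB97M-V/def2-TZVP//B3LYP-D3(BJ)/def2-SVP in the gas phase that comes to 18.9 kcal/mol. The blind forecast of 32.0 kcal/mol for the barrier in electronic energy above the separated molecules at ωB97M-V/def2-TZVP//B3LYP-D3(BJ)/def2-SVP in the gas phase was 13.1 kcal/mol too high.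

Next along the line of energy kinds is zero-point energy. The step now carries a barrier in electronic energy with zero-point energy above the separated molecules at ωB97M-V/def2-TZVP//B3LYP-D3(BJ)/def2-SVP in the gas phase that comes to 20.4 kcal/mol. One kind along, the step has a barrier in enthalpy above the separated molecules at ωB97M-V/def2-TZVP//B3LYP-D3(BJ)/def2-SVP in the gas phase that comes to 19.8 kcal/mol. Then free energy with the harmonic treatment. This saddle point stands at a barrier in free energy (harmonic, 1 atm) above the separated molecules at ωB97M-V/def2-TZVP//B3LYP-D3(BJ)/def2-SVP in the gas phase that comes to 33.1 kcal/mol. The low modes can be handled the way Grimme proposed. That version comes out as a barrier in free energy (low modes after Grimme, 1 atm) above the separated molecules at ωB97M-V/def2-TZVP//B3LYP-D3(BJ)/def2-SVP in the gas phase that comes to 34.1 kcal/mol.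

A standard state is the reference concentration at which a free energy is counted; for dissolved species that is unit molarity. Switching to it, the harmonic version is a barrier in free energy (harmonic, 1 M) above the separated molecules at ωB97M-V/def2-TZVP//B3LYP-D3(BJ)/def2-SVP in the gas phase that comes to 31.2 kcal/mol. The Grimme version is a barrier in free energy (low modes after Grimme, 1 M) above the separated molecules at ωB97M-V/def2-TZVP//B3LYP-D3(BJ)/def2-SVP in the gas phase that comes to 32.3 kcal/mol.

So far everything is counted from the molecules apart. Two partners also offer a second starting point. From there the step shows a barrier in electronic energy above the complex of the two partners at ωB97M-V/def2-TZVP//B3LYP-D3(BJ)/def2-SVP in the gas phase that comes to 24.6 kcal/mol. The free-energy counterpart from that same start, with Grimme's low modes and the molar standard state, is worth noting too. It is a barrier in free energy (low modes after Grimme, 1 M) above the complex of the two partners at ωB97M-V/def2-TZVP//B3LYP-D3(BJ)/def2-SVP in the gas phase that comes to 26.9 kcal/mol.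

Last, where the step leads. The path ends with a -31.1 kcal/mol reaction energy in electronic energy between the minima at the two ends of the path at ωB97M-V/def2-TZVP//B3LYP-D3(BJ)/def2-SVP in the gas phase. A second figure for the same two ends is a -28.0 kcal/mol reaction energy in electronic energy between the minima at the two ends of the path at B3LYP-D3(BJ)/def2-SVP in the gas phase. For the whole reaction the calculation has a -36.9 kcal/mol reaction energy in electronic energy between the separate, relaxed molecules of the two sides at ωB97M-V/def2-TZVP//B3LYP-D3(BJ)/def2-SVP in the gas phase. The blind forecast of -25.0 kcal/mol for the reaction energy in electronic energy between the separate, relaxed molecules of the two sides at ωB97M-V/def2-TZVP//B3LYP-D3(BJ)/def2-SVP in the gas phase was 11.9 kcal/mol too high.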